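`C[S:7][O:2][C@@H:8](c1ccc(F)cc1)[C:4]#[CH:6]`

C6-S7 has to be made and C8-O2 has to be broken in the step drawn as `C[S:7][O:2][C@@H:8](c1ccc(F)cc1)[C:4]#[CH:6]>>C[S@:7]([CH:6]=[C:4]=[CH:8]c1ccc(F)cc1)=[O:2]`.

The step drawn here, read from left to right, is a [2,3]-sigmatropic rearrangement of a propargylic sulfenate to an allenyl sulfoxide.

What is the reactant? It is `[CH:6]#[C:4][C@@H:8]([O:2][S:7]C)c1ccc(F)cc1`, a single neutral molecule. Its reacting atoms lie in one chain: S7 is bonded to O2, O2 to C8, C8 to C4, and C4 to C6 by a triple bond. The product is an isomer of the reactant, with no atom entering or leaving.

What sits at the reacting atoms? S7 carries a methyl group, and in the reactant its one other bond goes to O2. C8 carries one hydrogen and a phenyl ring with fluorine para to the point of attachment, and C8 is the stereocentre of the reactant as drawn. C4 bears no substituent beyond C8 and C6. C6 carries one hydrogen, the terminal hydrogen of the alkyne.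

What happens to the bonds between these atoms? C6-S7 forms, which joins the sulfur to the alkyne terminus. C8-O2 breaks, which detaches the oxygen from the carbon bearing the aryl ring. Three further bonds change order as drawn: C4-C8 rises to a double bond, O2-S7 rises to a double bond, and C6-C4 goes from a triple bond to a double bond.

What is new in the product? In `C[S@@:7](=[O:2])[CH:6]=[C:4]=[CH:8]c1ccc(F)cc1`, C6, C4 and C8 make up an allene, and S7 is a sulfoxide sulfur bearing the methyl group, O2 and C6, with its configuration defined in the drawing.

What do the reacting atoms form between these two structures? At the saddle point, S7, O2, C8, C4 and C6 form a ring of five atoms.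

Counted from the reactant at its lowest located minimum; in this class one molecule passes through the saddle point; all at B3LYP-D3(BJ)/def2-SVP in the gas phase, the geometries and harmonic frequencies too.

Zero-point energy is what a molecule's vibrations keep at absolute zero; a barrier takes in its change from starting point to saddle point.

This reaction's barrier: 18.3 kcal/mol in electronic energy, 16.8 kcal/mol with zero-point energy; the correction is -1.5 kcal/mol.

In the 66 reactions counted for this class the median correction is -1.5 kcal/mol, four in five from -1.8 kcal/mol to -1.3 kcal/mol.

What to try on a further reaction of the class: take off 1.5 kcal/mol, allow a margin of 0.3 kcal/mol; at least four cases in five stayed inside that.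

For this reaction the median correction gives 16.8 kcal/mol, the computed barrier 16.8 kcal/mol: a gap of 0.0 kcal/mol, inside the margin.

How often such an estimate holds was counted on some computed cases of the class; for further cases it may hold less often.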